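A: On seeing `[H]/[N:6]=[CH:1]/[C:9](=[CH2:8])C(=C)N` beside `[CH-:1]=[NH2+:6]` and `[CH:8]#[C:9]C(=C)N`, the forecaster thought of a retro-ene-like fragmentation.
B: Let me read the drawing before we go on. In the reactant H8 sits on C8, and C9 carries the imine carbon C1, which is double-bonded to N6. In the products the former H8 is on N6, and C1 and C9 belong to different molecules.
A: Yes. N6-H8 forms, C9-C1 breaks and C8-H8 breaks. The reacting atoms N6, C1, C9, C8 and H8 make a ring of five atoms at the transition state.
B: How did the forecaster get to a barrier?
A: The forecaster reasoned that the small product is a high-energy carbene. It reasoned that the barrier should lie somewhat above the cost of making the products. A hydrogen transfer in so small a ring was expected to be awkward, and the forecaster thought that the lone pair on nitrogen would reach the vinylic hydrogen at a poor angle.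
B: Was anything expected to help?
A: The forecaster thought that the nitrogen would stabilise the emerging carbene centre by donation into its empty orbital. That was expected to keep the barrier from going well beyond the cost of the products. The amino-substituted vinyl group was expected to give little specific help.
B: And the look of the transition state?
A: The forecaster argued that so costly a step should have a product-like, late transition state. H8 was expected to be largely transferred to nitrogen. The bond from carbon to H8 should then be strongly stretched, and the new bond to nitrogen was expected to stand close above its final length.
B: Then let us see what the calculation holds.

The RGD1 data set gives the saddle point and the energies: electronic energies at B3LYP-D3/TZVP in the gas phase, each side as the set optimised it, each molecule on its own. Ours, on the set's geometries, are the bond orders (Wiberg, IAO basis) and the IAO charges, at B3LYP-D3(BJ)/def2-SVP. The set assigned the saddle point to this reaction with a trained classifier, and it reports no path followed from it at a DFT level.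

A: Geometry comes before energy. The optimised saddle point has N6-H8 measuring 1.09 Å at the transition state.
B: The forecast of 1.14 Å for N6-H8 came out 0.05 Å too long, which counts as a hit.
A: The bond that gives up the hydrogen appears as C8-H8 measuring 1.77 Å.
B: On that distance, the forecast of 1.62 Å for C8-H8 came out 0.15 Å too short, which counts as a hit.
A: The third changing bond shows up as C9-C1 measuring 2.21 Å.
B: What do the bond orders say about the same picture?
A: They show N6-H8 with a bond order of 0.69 and C8-H8 with a bond order of 0.18. For the carbon-carbon pair there are C9-C1 with a bond order of 0.34 and C9-C8 with a bond order of 2.43.
B: How far has each bond come, as a share of its change?
A: For the two bonds to hydrogen: N6-H8 has made 77% of its change in bond order, and C8-H8 has made 80% of its change in bond order. C8-H8 and N6-H8 are about equally far along at the transition state. For the bond between the fragments, C9-C1 has made 67% of its change in bond order at the transition state.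
B: And the mean?
A: On average the three forming and breaking bonds stand at 75% of their change in bond order, with a synchronicity of 0.95 at the transition state.
B: Where does that place the saddle point between the two sides?
A: The blind forecast that the transition state would be late holds: this is a late transition state.
B: Now the energies. What do the products cost?
A: The data set has a reaction energy that comes to 77.0 kcal/mol.
B: And the way back?
A: For the back reaction there is a reverse barrier above the separate products that comes to 9.1 kcal/mol.
B: That leaves the forward climb.
A: It comes out as a barrier of 86.1 kcal/mol above the reactant.
B: The blind forecast of 90.0 kcal/mol for the barrier came out 3.9 kcal/mol too high.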